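I start with what the forecaster could see. It had the two drawn structures, the list of bonds that change, the method and the medium. It had no energy, no length and no charge from any calculation.

I read the same structures. The reactant is `C1[C@H]2[NH:6][C@H:7]2[C@H:4]1[OH:2]`. A four-membered carbon ring shares an edge with a three-membered ring that holds N6. C4 carries the hydroxyl group, O2 with H2. C4 is bonded to C7, and C7 is bonded to N6. The product is `C([C@H]1[NH2+:6][CH-:7]1)[CH:4]=[O:2]`. I go through the changes one at a time. C4-C7 breaks, so the four-membered ring opens. O2-H2 breaks. N6-H2 forms. O2-C4 rises to a double bond, and C4 becomes an aldehyde carbon. The three-membered ring stays. As drawn, N6 now has a positive formal charge and C7 a negative one. The reacting atoms O2, H2, N6, C7 and C4 make a ring of five atoms.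

Now the forecast. The forecaster reasoned that the step would run through this five-membered arrangement in one go. It reasoned that the electrons of the breaking carbon-carbon bond would end on C7, with only the neighbouring positive nitrogen to steady them. The forecaster judged that a product with separated charges should be costly with no solvent around. It therefore expected a late transition state. The carbon-carbon bond should then be largely broken there, and the proton should already sit mostly on nitrogen. For the barrier, the forecaster argued that charge separation and a tight cyclic proton transfer would make it high. It expected the opening of one of the two small fused rings to take something off.

I turn to the geometry. The calculation starts from a C4-C7 distance of 1.54 Å at the reactant end of the path and an O2-H2 distance of 0.97 Å. At the saddle point it gives N6-H2 at 1.09 Å and C4-C7 at 2.05 Å and O2-H2 at 1.59 Å at the transition state. For the nitrogen-hydrogen bond the end value is an N6-H2 distance of 1.03 Å at the product end of the path.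

How far has each bond gone? A word on the measures: the bond orders are of Wiberg's kind, in the IAO basis and the charges are IAO charges, at B3LYP-D3(BJ)/def2-SVP. By the calculation, N6-H2 has made 83% of its change in bond order at the transition state, and O2-H2 has made 83% of its change in bond order. For the carbon-carbon bond, C4-C7 has made 52% of its change in bond order. On the two proton bonds, along the path N6-H2 and O2-H2 change together. Over the whole set, on average the three forming and breaking bonds stand at 73% of their change in bond order at the transition state. The carbonyl is on its way too: the calculation gives an O2-C4 bond order of 1.49.

Where does the charge go? I look at C7. The calculation has C7 with a charge of -0.07 e at the reactant end of the path and then C7 with a charge of -0.27 e at the transition state. For the nitrogen it has N6 with a charge of -0.44 e at the reactant end of the path and then N6 with a charge of -0.25 e at the transition state.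

Now I need energies, and a convention comes with them: the level is M06-2X/def2-TZVP//B3LYP-D3(BJ)/def2-SVP in the gas phase and the energies are given in electronic energy, unless something else is named; a barrier is counted from the minimum at the reactant end of the path. The calculation gives a barrier of 39.6 kcal/mol in electronic energy above the minimum at the reactant end of the path at M06-2X/def2-TZVP//B3LYP-D3(BJ)/def2-SVP in the gas phase. For the whole step it gives a reaction energy of 35.9 kcal/mol in electronic energy between the minima at the two ends of the path at M06-2X/def2-TZVP//B3LYP-D3(BJ)/def2-SVP in the gas phase. I check the other methods as well: the same saddle point gives a barrier in electronic energy above the minimum at the reactant end of the path in the gas phase of 34.7 kcal/mol at B3LYP-D3(BJ)/def2-SVP, 38.8 kcal/mol at ωB97M-V/def2-TZVP and 39.6 kcal/mol at M06-2X/def2-TZVP.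

The verdicts, guess by guess. On the place of the saddle point: the blind forecast that the transition state would be late holds: this is a late transition state. On the breaking ring bond: the blind forecast of 2.15 Å for C4-C7 at the transition state came out 0.10 Å too long, which counts as a hit. On the proton at nitrogen: the forecast of 1.25 Å for N6-H2 came out 0.16 Å too long. On the climb: the blind forecast of 44.0 kcal/mol for the barrier in electronic energy above the minimum at the reactant end of the path at M06-2X/def2-TZVP//B3LYP-D3(BJ)/def2-SVP in the gas phase came out 4.4 kcal/mol too high.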